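I start with the groups that flank the moving bond. Here is the drawing.

`O=C(C[S:9][c:3]1ncc[n:1][c:7]1-[c:6]1[c:2]([Cl:4])ccc[cH:5]1)Nc1ccccc1F`

The moving part is C7-C6, the bond joining the pyrazine ring to the chlorophenyl ring. No bond forms or breaks: this is a biaryl-type turn through the plane. Of the four atoms beside the axis, C2 bears a chlorine, C5 bears a hydrogen, C3 bears a sulfur substituent and N1 is bare. The sulfur arm runs through a methylene to an amide, and the amide nitrogen carries a fluorophenyl ring. That far end lies well away from the axis, and I set it aside. Going through the plane brings C3 past C5 and N1 past C2. A neural network potential named OrbMol v2 gave both energies and geometries.

The forecaster judged this passage the easier of the flat routes, for it kept sulfur away from chlorine. Sulfur against H5 looked like a real squeeze, the kind a large group suffers on passing a hydrogen. Chlorine against N1 seemed cheap in bulk, yet it brought electron-rich regions together and added electrostatic repulsion. Some conjugation was thought to return at planarity, and the rings and the C7-C6 bond were allowed to splay outward for further relief. The sulfur side chain was pictured lying in the pyrazine plane, pointing towards the other ring nitrogen and adding little bulk. The forecaster then summed the costs and subtracted the relief to reach a moderate barrier. At the start, the rings were pictured as strongly twisted but short of perpendicular, with some conjugation surviving and sulfur and chlorine on opposite faces.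

The potential stands in for ωB97M-V with def2-TZVPD. I take the shape first. The angle between the two ring planes moves from about 75° through 1° at the top of the barrier to about 80°. For the twist at the start the guess was 65°, about 10° too narrow. The torsion angle C3-C7-C6-C2 measures 179° at the top of the barrier. Now I check each edge. On the edge where C3 faces C5, the closest contact at the top of the barrier is S9···H5 at 2.19 Å. Where N1 passes C2, N1···Cl4 closes to 2.81 Å at the top of the barrier. Next comes the axis itself. C7-C6 is 1.49 Å in the starting form, 1.50 Å at the top of the barrier and 1.49 Å in the final form. In the starting form the angle C7-C6-C2 is 122°, at the top of the barrier 124°, in the final form 122°. The passage with C3 facing C2 was not computed. I turn to the energy last. Gas-phase electronic energy is meant, counted from the starting form. The path takes a climb of 14.7 kcal/mol to the saddle point. The barrier is that of a single starting conformer. The guess of 8.5 kcal/mol for the barrier came out 6.2 kcal/mol too low. The end minus the start is 0.5 kcal/mol, too little to call one the lower.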